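In `C/[N+:5]([CH2-:7])=[CH:8]\C.C[C:6]#[C:9]Br>>C[N:5]1[CH2:7][C:9](Br)=[C:6](C)[C@@H:8]1C`, the bonds you have to make are C8-C6 and C7-C9. The step drawn here, read from left to right, is a 1,3-dipolar cycloaddition of an azomethine ylide to an alkyne.

And what has to break? No bond breaks outright: C8-N5 drops to a single bond, and C6-C9, a triple bond on the left, is a double bond on the right. What do you start from? One molecule is the ylide `[CH2-:7]/[N+:5](C)=[CH:8]/C`: N5 bears a methyl group and the formal positive charge, C8 carries a methyl group and a hydrogen, and C7 is a methylene end with the formal negative charge. The other is the alkyne `C[C:6]#[C:9]Br`, with a methyl group on C6 and bromine on C9. What do you end with? The product `C[C:6]1=[C:9](Br)[CH2:7][N:5](C)[C@H:8]1C` is a neutral five-membered ring of N5, C7, C9, C6 and C8, and C8 is a stereocentre as drawn.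

One set of geometries, optimised at B3LYP-D3(BJ)/def2-SVP, serves both levels; all energies are electronic energies in the gas phase; by reaction energy is meant the difference between the separate, relaxed molecules of the two sides. At B3LYP-D3(BJ)/def2-SVP this step's reaction energy is -95.1 kcal/mol; at B3LYP-D3(BJ)/def2-TZVP it is -89.0 kcal/mol; that is a shift of +6.1 kcal/mol. Among the 482 steps counted for this class, the shift has a median of +7.2 kcal/mol, eight of ten from +5.8 kcal/mol to +8.2 kcal/mol; this step, one of those counted, lies inside that span. With a further step of this class in hand, add 7.2 kcal/mol to the value at B3LYP-D3(BJ)/def2-SVP, and the result estimates that step's reaction energy at B3LYP-D3(BJ)/def2-TZVP, allowing 1.4 kcal/mol, as far as that span reaches from the median; such a margin covers the move from one level to the other and says nothing of the error left at the second. Applied to this step, the rule turns -95.1 kcal/mol into -87.9 kcal/mol (plus 7.2 kcal/mol), where B3LYP-D3(BJ)/def2-TZVP gives -89.0 kcal/mol, 1.1 kcal/mol away, inside the margin.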